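`CC(C)(C)[CH2:6][c:4]1c(C(=O)c2ccc(Cl)cc2)c(N)[s:7][c:5]1-[c:3]1[c:2]([F:8])ccc(F)[cH:9]1`

At one end of the structure stands a tert-butyl group, and a methylene carbon ties it to C4 of a thiophene ring.

`CC(C)(C)[CH2:6][c:4]1c(C(=O)c2ccc(Cl)cc2)c(N)[s:7][c:5]1-[c:3]1[c:2]([F:8])ccc(F)[cH:9]1`

From C4 the ring runs through a carbon bearing a chlorobenzoyl group and a carbon bearing an amino group to S7, and from S7 on to C5. Behind both energies and geometries stands the neural network potential OrbMol v2. At C5 the walk leaves the thiophene for a difluorophenyl ring, whose second fluorine stands on the ring carbon bonded to C9, and the bond C5-C3 that joins the rings is the moving part. The motion is a rotation around the bond that joins two aromatic rings, by way of the flat form. Next to the axis, S7 is bare, C4 bears a methylene carbon, C9 bears a hydrogen and C2 bears a fluorine. At the transition state C4 faces C9 and S7 faces C2. A second flat form, C4 beside C2, was left out.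

Working from the drawing alone, the forecaster judged this the cheaper of the flat forms, reasoning that the alternative pushed fluorine into the alkyl chain. The forecaster still counted the methylene against H9 as a real clash, akin to an ortho-methyl biaryl contact, softened by the outward splay of substituents on the thiophene ring and by the methylene turning its tert-butyl group away from the ring plane, although the hydrogens of that group still pressed on H9. The contact between S7 and F8 seemed mildly repulsive or about neutral, with a large sulfur set in an open geometry and any weak attraction offsetting only a little. Conjugation rewarded flattening, and the amino group made the thiophene electron-rich, which the forecaster took to pay for part of the strain. The minimum was therefore pictured as clearly twisted, with the ring planes neither perpendicular nor near flat. Passage through the plane was priced at a moderate cost, charged mainly to the methylene-hydrogen contact and eased by in-plane bending of the bonds at C5 and C3.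

The calculation then carried the difluorophenyl ring across the saddle point. The potential was built to copy ωB97M-V/def2-TZVPD. The first numbers concern the ring planes. The angle between the two ring planes reads 3° at the transition state, against about 55° in the form it leaves and about 60° in the form it reaches. The guess for the twist at the start, 51°, lay about 4° too narrow. The next numbers concern the bond that turns and the atoms around it. The dihedral angle C4-C5-C3-C2 measures 177° in the transition structure. C5-C3 is 1.47 Å in the form it leaves, 1.48 Å in the transition state and 1.47 Å in the form it reaches. In the form it leaves the angle C4-C5-C3 is 129°, at the saddle point 132°, in the form it reaches 129°. The contacts between the ortho partners come last among the geometric readings. Where C4 passes C9, H6···H9 closes to 1.73 Å in the transition structure. Where S7 passes C2, S7···F8 closes to 2.58 Å in the transition state. Energy follows. Gas-phase electronic energy is meant, measured from the starting form. The turn demands a climb of 8.0 kcal/mol to the saddle point. The path started from a single initial conformer. Set against that figure, the forecast reads as follows: for the barrier the forecast stood at 3.8 kcal/mol, 4.2 kcal/mol too low. The end lies at 0.4 kcal/mol against the start, which counts as level.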